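`COC(=O)[C:9](C#N)=[N+:7]=[N-:5].CCS(=O)(=O)[C:4]#[N:2]`

Five atoms form the ring in which the bonds change: C9, N7, N5, N2 and C4. Three of them come from the diazo compound and two from the nitrile, as the labelled reaction shows: `COC(=O)[C:9](C#N)=[N+:7]=[N-:5].CCS(=O)(=O)[C:4]#[N:2]>>CCS(=O)(=O)[C:4]1=[N:2][N:5]=[N:7][C@@:9]1(C#N)C(=O)OC`. In the diazo compound, C9 carries the ester group and the cyano group and is joined to N7, the central atom of the chain, which bears the formal positive charge. N5, the terminal atom, bears the formal negative charge. In the nitrile, C4 carries the ethylsulfonyl group and is triply bonded to N2. Two bonds form, C9-C4 and N5-N2, and each joins one end of the chain of three atoms to one end of the nitrile unit. C9-N7 drops to a single bond. C4-N2 is drawn as a double bond in the product, where C9 has four neighbours: C4, N7 and the carbons of the ester and cyano groups. The step drawn here, read from left to right, is a 1,3-dipolar cycloaddition of a diazo compound to a nitrile.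

The path can now be followed in energies and bond orders. Barriers are counted from the complex of the two partners; unless something else is named they are given in electronic energy, in the gas phase, at B3LYP-D3(BJ)/def2-SVP. By bond order is meant the Wiberg bond order in the IAO basis. The pairs of atoms to watch are C9 with C4 and N5 with N2. At 2% of the stretch of the path in which the bonds change the electronic energy at B3LYP-D3(BJ)/def2-SVP in the gas phase is 11.0 kcal/mol above the complex of the two partners, with C9-C4 at 2.54 Å (bond order 0.07), N5-N2 at 2.61 Å (0.04).

Two bonds have to form in this step. Do they change together or one after the other? Along the path N5-N2 lags behind C9-C4. C9-C4 reaches half of its change at 46% of the stretch of the path in which the bonds change, and N5-N2 reaches half of its change at 65% of that stretch.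

The next thing to place is the saddle point of the path. Where does the transition state lie? The transition state comes at 46% of that stretch. How far have the bond changes come by then? Judged by how far the bond changes have come, the transition state is early.

The height of that point is the next matter. How high is the barrier? The calculation gives a barrier in electronic energy above the complex of the two partners at B3LYP-D3(BJ)/def2-SVP in the gas phase that comes to 22.9 kcal/mol. Beside it stands a barrier in electronic energy above the complex of the two partners at ωB97M-V/def2-TZVP//B3LYP-D3(BJ)/def2-SVP in the gas phase that comes to 27.2 kcal/mol.

The bonds to look at on the saddle point are again C9-C4 and N5-N2. At 46% of the stretch of the path in which the bonds change the electronic energy at B3LYP-D3(BJ)/def2-SVP in the gas phase is 22.9 kcal/mol above the complex of the two partners, with C9-C4 at 1.94 Å (bond order 0.47), N5-N2 at 2.24 Å (0.29).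

The point at 46% of that stretch is not the path's end: its energy stands 15.8 kcal/mol above the minimum at the product end of the path. The step has a reaction energy in electronic energy between the minima at the two ends of the path at B3LYP-D3(BJ)/def2-SVP in the gas phase that comes to 7.1 kcal/mol.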